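Read the groups off this drawing: `COC(=O)[N-:6][N+:2](C)=[CH2:7].N#CC[C:9]#[CH:3]>>COC(=O)[N:6]1[N:2](C)[CH2:7][CH:3]=[C:9]1CC#N`. The step drawn here, read from left to right, is a 1,3-dipolar cycloaddition of an azomethine imine to an alkyne. What sits at the reacting atoms of the dipole partner, `[CH2:7]=[N+:2](C)[N-:6]C(=O)OC`? N6 carries the negative formal charge and a methoxycarbonyl group, N2 carries the positive formal charge and a methyl group, and C7 is a methylene end, doubly bonded to N2. And what do you find in the alkyne, `[CH:3]#[C:9]CC#N`? C3 is the terminal carbon and bears a hydrogen, while C9 bears a cyanomethyl group, a methylene carrying the cyano group. Which bonds must change? Two new bonds appear: C7-C3 forms, joining the methylene end to the hydrogen-bearing carbon, and N6-C9 forms, joining the nitrogen with the methoxycarbonyl group to the carbon with the cyanomethyl group. C7-N2 drops to a single bond. C3-C9, a triple bond in the alkyne, is a double bond in the product. What becomes of the formal charges? The product carries none. Now count the ring in `COC(=O)N1C(CC#N)=CCN1C`: you find five atoms, two of them adjacent nitrogens. All barriers rest on electronic energies from B3LYP-D3(BJ)/def2-SVP; the structures are the gas-phase ones throughout, and a solvent model is laid on them in single-point calculations; the zero of every barrier is the separated molecules. This step's barrier stands at 4.6 kcal/mol in a conductor-like polarizable continuum model of acetonitrile and at 3.8 kcal/mol in the SMD (solvation model based on density) continuum model of acetonitrile: a change of -0.8 kcal/mol. Taking the 207 counted steps of the class together, a median shift of -0.7 kcal/mol is found, and a span of -1.3 kcal/mol to -0.3 kcal/mol for eight of ten; this step, itself counted, lies within that span. As for a further step of this class, take 0.7 kcal/mol off its barrier in the conductor-like model of acetonitrile to estimate the one in the SMD model of acetonitrile, the margin being 0.6 kcal/mol, the span's greatest distance from the median; such a margin leaves each model's own error aside; with 0.6 kcal/mol of margin on 0.7 kcal/mol, eight cases of ten share the sign of the shift, while its size runs from -1.3 kcal/mol to -0.3 kcal/mol. For the step at hand, 4.6 kcal/mol less 0.7 kcal/mol gives 3.9 kcal/mol, beside 3.8 kcal/mol computed in the SMD model of acetonitrile; the gap, 0.1 kcal/mol, lies inside the margin; without the 0.7 kcal/mol of the rule the gap is 0.8 kcal/mol.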